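Read the drawing for what sits on the reacting atoms: `CCC(=O)c1cccc(-[n:9]2[n:3][n:6][c:1](C)[n:2]2)c1>>CCC(=O)c1cccc([N-:9][N+:2]#[C:1]C)c1.[N:3]#[N:6]`. The step drawn here, read from left to right, is a loss of dinitrogen from a 2-substituted tetrazole to a nitrile imine.

The reactant holds a five-membered ring of four nitrogens and one carbon, with the atoms in the order N9, N3, N6, C1, N2. N9 carries a benzene ring, and C1 carries a methyl group. N3 and N6 bear no substituent, and N2, which lies between N9 and C1, bears none either. On the benzene ring, a ketone stands meta to the carbon attached to N9, and its carbonyl carbon carries an ethyl group. The reactant as drawn has no formal charges.

Two bonds break: C1-N6 and N9-N3. N3 and N6 leave the ring as one unit, dinitrogen, in which N3-N6 is drawn as a triple bond. The remaining product is an open chain of three atoms, N9, N2 and C1, with the benzene ring at the N9 end and the methyl group at the C1 end. In that chain, C1-N2 is drawn as a triple bond, N2 bears a formal positive charge and N9 a formal negative charge. C1 has three neighbours in the reactant and two in the product, N2 and the methyl carbon. N9 likewise has three neighbours in the reactant and two in the product, N2 and the benzene carbon.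

The level is B3LYP-D3(BJ)/def2-SVP throughout, and the kind of energy is electronic; a barrier is counted from the reactant at its lowest located minimum; the geometries are those optimised in the gas phase, and a solvent model enters by single-point energies on them. This step's barrier is 38.5 kcal/mol in the gas phase and 39.0 kcal/mol in a conductor-like polarizable continuum model of toluene, and the shift is +0.5 kcal/mol. Taking the 274 counted steps of the class together, eight of ten shifts lie from +0.6 kcal/mol to +2.0 kcal/mol, around a median of +1.7 kcal/mol; this step is one of the counted; it lies below that span. Should a further step of the class come up, add 1.7 kcal/mol to the value in the gas phase, and the result estimates that step's barrier in the conductor-like model of toluene; that estimate has a margin of 1.1 kcal/mol (so far does the span reach from its median); no error of a continuum model is in that margin, only the spread of the shift; the margin of this class is larger than half of its median shift (1.1 kcal/mol against 1.7 kcal/mol): in eight of ten counted steps the barrier shifts the same way, by +0.6 kcal/mol at one end and +2.0 kcal/mol at the other. This step's barrier by the rule is 38.5 kcal/mol plus 1.7 kcal/mol, which is 40.2 kcal/mol, beside 39.0 kcal/mol computed in the conductor-like model of toluene, so that 1.2 kcal/mol lies between the two, outside the margin; had nothing been added, only 0.5 kcal/mol would lie between the two: this step is served better without the rule.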